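How much does the barrier of an aryl shift from oxygen to sulfur change when you swap a single group on the ring that moves?

Start with the reaction as drawn, here for the 4-cyanophenyl member: `C[C:8](=[S:3])[O:4][c:7]1cccc(-c2ccc(C#N)cc2)c1>>C[C:8]([S:3][c:7]1cccc(-c2ccc(C#N)cc2)c1)=[O:4]`. Read it atom by atom. In the reactant, the ring carbon C7 is bonded to O4, O4 is bonded to C8, and C8 carries a methyl group and a double bond to S3. In the product, C7 is bonded to S3, and O4 has stayed on C8. So C7-S3 forms and C7-O4 breaks, and the ring passes from O4 to S3. As drawn, O4-C8 rises to a double bond and C8-S3 drops to a single bond. All seven members make these changes at these atoms.

What differs, then? One group, and you can find its place by walking round the ring from C7: one ring carbon lies between C7 and the carbon that carries the varied group. That group touches none of the reacting atoms.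

Now sort the seven as drawn. In one member the group is attached through silicon: that is the trimethylsilyl member, whose reactant is `CC(=S)Oc1cccc([Si](C)(C)C)c1`. In the other six the group is a second aryl ring, and you can sort those by where its substituents stand. The 4-cyanophenyl and 4-nitrophenyl members carry theirs on the outer ring carbon opposite the link. The 3-chlorophenyl and 3-cyanophenyl members have one ring carbon between the substituent and the link carbon. The 2-fluorophenyl member has its fluorine on a carbon next to the link. The pentafluorophenyl member, whose reactant is `CC(=S)Oc1cccc(-c2c(F)c(F)c(F)c(F)c2F)c1`, has fluorine on all five remaining carbons of the outer ring.

Does the place of a substituent on that outer ring leave a mark on the barrier? Does the silicon group? For that you need energies, and a word on how to read them: unless the sentence names something else, read every energy as electronic energy at ωB97M-V/def2-TZVP on geometries from B3LYP-D3(BJ)/def2-SVP in the gas phase and every barrier as measured from the reactant at its lowest located minimum. The calculation sets the seven members out in rising order of the barrier in electronic energy above the reactant at its lowest located minimum at ωB97M-V/def2-TZVP//B3LYP-D3(BJ)/def2-SVP in the gas phase: the 4-nitrophenyl member, 43.2 kcal/mol, and the 3-cyanophenyl member, 43.4 kcal/mol, and the 4-cyanophenyl member, 43.4 kcal/mol, and the pentafluorophenyl member, 43.4 kcal/mol, and the 3-chlorophenyl member, 43.7 kcal/mol, and the trimethylsilyl member, 43.9 kcal/mol, and the 2-fluorophenyl member, 44.0 kcal/mol, about the same. How wide is that spread? The calculation gives a range of 0.8 kcal/mol between the lowest and the highest value of the barrier in electronic energy above the reactant at its lowest located minimum at ωB97M-V/def2-TZVP//B3LYP-D3(BJ)/def2-SVP in the gas phase in the series. Beside it stands a range of 0.9 kcal/mol between the lowest and the highest value of the barrier in electronic energy above the reactant at its lowest located minimum at B3LYP-D3(BJ)/def2-SVP in the gas phase in the series.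

Next question: which other quantity changes from member to member? Take the whole step. You trade the double bond from C8 to S3 for one from C8 to O4, and you trade C7-O4 for C7-S3. Over the whole step the seven members line up in rising order of the reaction energy in electronic energy between the reactant and the product, each at its lowest located minimum at ωB97M-V/def2-TZVP//B3LYP-D3(BJ)/def2-SVP in the gas phase: the 3-cyanophenyl member, -12.6 kcal/mol, and the 4-cyanophenyl member, -12.6 kcal/mol, and the 4-nitrophenyl member, -12.6 kcal/mol, and the 2-fluorophenyl member, -12.4 kcal/mol, and the 3-chlorophenyl member, -12.3 kcal/mol, and the pentafluorophenyl member, -12.0 kcal/mol, and the trimethylsilyl member, -12.0 kcal/mol, about the same.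

Now go to the saddle point itself, where the ring stands between O4 and S3. One note on terms for what comes next: charges are IAO charges and bond orders are Wiberg bond orders in the IAO basis, at B3LYP-D3(BJ)/def2-SVP. Where on the path does that saddle point lie? The transition state is central in all seven members. In terms of bond order, the two forming and breaking bonds have made 54% of their change in bond order on average at the transition state of the 4-nitrophenyl member, while the two forming and breaking bonds have made 53% of their change in bond order on average at the transition state of the trimethylsilyl member.

Which has come further, the bond that forms or the bond that breaks? At the transition state of the trimethylsilyl member, C7-O4 and C7-S3 are about equally far along, and C7-O4 and C7-S3 are about equally far along at the transition state of the pentafluorophenyl member. How evenly do the bonds change, then, if you look across the groups you sorted? The calculation finds a synchronicity of 0.96 at the transition state of the trimethylsilyl member, a synchronicity of 0.97 at the transition state of the 3-chlorophenyl member and a synchronicity of 0.98 at the transition state of the 4-cyanophenyl member.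

What about a plain length? Look at the new bond in three of the members. The optimised structures have a C7-S3 distance of 2.31 Å at the transition state of the trimethylsilyl member, a C7-S3 distance of 2.30 Å at the transition state of the 2-fluorophenyl member and a C7-S3 distance of 2.29 Å at the transition state of the 4-nitrophenyl member.

That leaves the charges, one atom at a time. Which of the reacting atoms differ between members? Begin with the atoms the ring is leaving behind and the carbon that moves: the trimethylsilyl member has 0.16 e on C7 at the transition state of the trimethylsilyl member and -0.35 e on O4, and the pentafluorophenyl member has 0.16 e on C7 at the transition state of the pentafluorophenyl member and -0.35 e on O4. Now turn to S3, the atom that takes up the ring, where the calculation puts -0.06 e on S3 at the transition state of the trimethylsilyl member, -0.04 e on S3 at the transition state of the 4-cyanophenyl member and -0.03 e on S3 at the transition state of the pentafluorophenyl member.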